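The bonds to be made and broken are named by the labels of `C[C-:4]=[N+:1]=[C:9](C)N.O[CH3:7]>>C/[C:4](=[N:1]/[CH:9](C)N)[CH2:7]O`: C7-C4 and C9-H7 are to be made, and C7-H7 is to be broken. In this step, as in every member of its class, a carbon-carbon bond forms, a carbon-hydrogen bond forms, a carbon-hydrogen bond breaks and a carbon-nitrogen double bond becomes a single bond; the members are steps that start from two molecules, all from a public data set and recomputed here. For the class it counts which bonds change and which of them share an atom, nothing else in the molecules; no member has more than 10 non-hydrogen atoms.

What are the two molecules? One partner, `C[C-:4]=[N+:1]=[C:9](C)N`, is an open chain with C4, N1 and C9 in a row, joined by two double bonds. The other partner, `CO`, is methanol.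

What sits at the reacting atoms? C4 bears a methyl group and a formal negative charge, and N1 bears a formal positive charge. C9 carries a methyl group and an amino group. C7 carries the hydroxyl group and three hydrogens, and H7 is one of those three.

Which bonds change at C7 and at C9? At C7, C7-H7 breaks and C7-C4 forms. At C9, C9-H7 forms and C9-N1 drops to a single bond.

What is new in the product? In `C/[C:4]([CH2:7]O)=[N:1]/[CH:9](C)N` both formal charges are gone. C4 now bears a hydroxymethyl group beside its methyl group, and C9 now bears the former H7 beside its methyl and amino groups.

In this class two molecules meet at the saddle point; its barriers here are measured from the separated molecules, at B3LYP-D3(BJ)/def2-SVP, gas phase, on that level's own geometries and harmonic frequencies. The energy that vibrations keep at absolute zero, the zero-point energy, differs between starting point and saddle point: that difference is added to the electronic barrier. In electronic energy the barrier is 33.1 kcal/mol, with zero-point energy 32.6 kcal/mol: this step's correction comes to -0.5 kcal/mol. 64 of this class's steps give a median correction of -0.9 kcal/mol; their middle four fifths span -1.6 kcal/mol to -0.2 kcal/mol; the step told here lies inside that range. An estimate for a further step of the class: its electronic barrier with 0.9 kcal/mol taken off, give or take 0.7 kcal/mol; at least four counted steps in five bear that out. The rule's answer for this step is 32.2 kcal/mol, the calculated barrier 32.6 kcal/mol; they part by 0.4 kcal/mol: inside the margin.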